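In the step `C[C:3](N)=[CH2:8].C=[C:1](C)[C:7](C)=O>>C=[C:1](C)[CH2:8][C@@:3](C)(N)[C:7](C)=O`, an amino group and a methyl group sit on C3, which is joined by a double bond to the methylene end C8, and a methyl group and a carbonyl oxygen sit on C7, which is joined by a single bond to the alkene carbon C1. What is called its class here: steps of two public data sets, computed anew, whose bonds form, break and change in order between the same elements and in the same pattern as this one's. One molecule, `[CH2:8]=[C:3](C)N`, is an enamine: its nitrogen stands on the alkene carbon C3, and C8 bears two hydrogens. The other, `C=[C:1](C)[C:7](C)=O`, is an enone: C1 bears a methyl group and a double bond to an unlabelled methylene end, and C7 is the carbonyl carbon of its acetyl group. The two reacting carbons of the enamine are the two ends of its double bond, whereas those of the enone are the two ends of the single bond between the alkene and the carbonyl group. Two bonds form: C7-C3 joins the carbonyl carbon to the carbon bearing the amino group, and C1-C8 joins the alkene carbon of the enone to the methylene end of the enamine. One bond breaks: C7-C1, the link between the acetyl group and its alkene. C3-C8 drops to a single bond. The double bond from C1 to its methylene end and the carbon-oxygen double bond on C7 stand as drawn on both sides of the arrow. At the saddle point the reacting atoms C1, C3, C7 and C8 form a ring of four atoms. The product `C=[C:1](C)[CH2:8][C@@:3](C)(N)[C:7](C)=O` has the acetyl group on C3, now a stereocentre bearing the amino group, the methyl group, C7 and C8; C8 is a methylene link between C3 and C1, and C1 bears its methyl group, its methylene end and C8. The geometries come from B3LYP-D3(BJ)/def2-SVP; the barriers, electronic energies in the gas phase, count from the separated molecules. From B3LYP/def2-SVP to B3LYP-D3(BJ)/def2-SVP this step's barrier goes from 77.8 kcal/mol to 68.7 kcal/mol: by -9.1 kcal/mol. Among the 189 steps of its class computed alike the median move is -7.1 kcal/mol; between -8.6 kcal/mol and -5.6 kcal/mol lie eight of ten: this step lies under the lower end of that span. A next step of this class computed alike: its barrier at B3LYP/def2-SVP plus the class's median, give or take 1.5 kcal/mol, is what to expect at B3LYP-D3(BJ)/def2-SVP: it held in eight of ten or more of these steps. On this step itself 77.8 kcal/mol with the median added gives 70.7 kcal/mol, 2.0 kcal/mol from the 68.7 kcal/mol at B3LYP-D3(BJ)/def2-SVP: outside that allowance; without the median added the miss is 9.1 kcal/mol; this step is one of the 189 steps counted.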